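Note to self, one step, straight off the drawing: `CC(=O)[C:6]#[N+:9][S-:7].C[C:3](C)=[CH:4]CC#N>>CC(=O)[C:6]1=[N:9][S:7][C:3](C)(C)[C@H:4]1CC#N`.

As drawn, from left to right, this step is a 1,3-dipolar cycloaddition of a nitrile sulfide to an alkene.

Groups first. In the nitrile sulfide, an acetyl group sits directly on C6, the carbon end of the chain of C6, N9 and S7. C6-N9 is drawn as a triple bond, N9 in the middle carries the formal positive charge, and S7 at the far end carries the formal negative charge. In the alkene, C3 and C4 are the two carbons of the double bond. C3 bears two methyl groups and no hydrogen. C4 bears one hydrogen and a cyanomethyl group, which puts the cyano group one carbon away from C4.

The right-hand side is a single molecule. C6-C4 forms, a new bond between the carbon bearing the acetyl group and the carbon bearing the cyanomethyl group. S7-C3 forms, a new bond between the sulfur and the carbon bearing the two methyl groups. C4-C3 drops to a single bond. C6-N9 is drawn as a double bond on this side, and N9 and S7 carry no formal charge. The product has one ring, with five members: three carbons, one nitrogen and one sulfur. C4 is drawn there as a stereocentre with a defined configuration.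

Throughout this class two molecules become one; a reaction energy here is the product side's energy less the reactant side's, taken between the separate, relaxed molecules of the two sides; energies, geometries and harmonic frequencies alike come from B3LYP-D3(BJ)/def2-SVP, gas phase; each species counts as an ideal gas at 1 atm, 298.15 K. A correction of +19.8 kcal/mol leads from this step's reaction energy of -50.1 kcal/mol in electronic energy to -30.3 kcal/mol in free energy. +17.2 kcal/mol is the entropy term by itself: two freely moving molecules have become one, which trades translation and rotation for vibration; beside the entropy term stands +2.6 kcal/mol of zero-point energy and thermal enthalpy. Taking every class together, over 22,021 computed steps in which two molecules become one, none larger than 28 non-hydrogen atoms, the corrections centre on a median of +18.1 kcal/mol, with four in five between +16.1 kcal/mol and +19.7 kcal/mol; for a step whose class is not counted, that gives: electronic reaction energy plus 18.1 kcal/mol, margin 2.0 kcal/mol. The margin is too narrow for some kinds of joining, though, whose correction is only about 15 kcal/mol. +17.5 kcal/mol is the median correction of 792 counted steps of this one class; four in five of them lie from +16.2 kcal/mol to +18.8 kcal/mol; this step's own correction lies over that range. The reaction energy in free energy of a further step of this class is estimated by its electronic reaction energy plus 17.5 kcal/mol, the margin being 1.3 kcal/mol (how far that range reaches from its median); such a margin covers the correction alone and says nothing of how accurate either reaction energy is. The coarser rule, worked on this step, gives -32.0 kcal/mol where the calculation has -30.3 kcal/mol: 1.7 kcal/mol apart, inside the coarser rule's margin of 2.0 kcal/mol. With the class known, -50.1 kcal/mol plus 17.5 kcal/mol comes to -32.6 kcal/mol, which leaves 2.3 kcal/mol to the computed -30.3 kcal/mol, outside the class's margin of 1.3 kcal/mol; on this step the rule by the count of molecules is the closer of the two. For steps of this kind the more reliable ωB97M-V/def2-TZVP puts the electronic reaction energy about 8 kcal/mol lower than B3LYP-D3(BJ)/def2-SVP does, which would make it about -58 kcal/mol for this step.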